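Where along its path does the saddle point of the step below lie, and how does that place stand among the steps of its class? The answer starts at the reactant end of the path, before any bond has started to change. The reaction as drawn is `Clc1ccccc1[C@H:2]1[CH:4]=[CH:3][CH:9]=[CH:5]1>>Clc1ccccc1[C:2]1=[CH:4][CH:3]=[CH:9][CH2:5]1`.

The reactant is a cyclopentadiene with a chlorophenyl group on its one saturated ring carbon. Five carbon atoms make up the ring: C2, C4, C3, C9 and C5. C2 is the saturated one, and it carries H2 and the aryl group. The double bonds lie between C4 and C3 and between C9 and C5, and a single bond joins C3 to C9. The product is again a cyclopentadiene with the same ring atoms and with the chlorophenyl group still on C2, but C2 is now an alkene carbon, and the saturated ring position is C5, a methylene carbon. As drawn, from left to right, this step is a [1,5]-sigmatropic hydrogen shift.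

Reading across the arrow, H2 leaves C2 and arrives at C5, and these two ring atoms are directly bonded to each other in both structures. H2-C2 breaks and H2-C5 forms. These are the only two bonds that appear or vanish, and no carbon-carbon bond forms or breaks. The other four changes stay inside the ring. C2-C4 rises to a double bond. C3-C9 rises to a double bond. C4-C3 drops to a single bond, and C9-C5 drops to a single bond.

Now the groups at the reacting atoms. C2, the atom that H2 leaves, is the one substituted ring atom: it bears the aryl group, and the chlorine of that group sits on the aryl carbon next to the one bonded to C2. C5, the atom that H2 reaches, bears one hydrogen in the reactant and two in the product, and no other group. C4, C3 and C9 each bear one hydrogen on both sides of the arrow. As drawn, C4 and C5 are equivalent neighbours of C2 in the reactant, and the labels mark C5 as the atom that receives H2. In the reactant the aryl group stands on a saturated carbon; in the product it stands on an alkene carbon, at one end of the diene.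

How far a bond has come means the share that it has made of its change in Wiberg bond order between the path's two ends; energies are electronic, at B3LYP-D3(BJ)/def2-SVP, in the gas phase, counted from the minimum at the reactant end of the path. The barrier comes to 23.2 kcal/mol, the reaction energy to -4.7 kcal/mol. At the saddle point H2-C5 measures 1.32 Å (bond order 0.42) and H2-C2 measures 1.31 Å (bond order 0.44). There the two forming and breaking bonds have come 48% of their way on the mean; in its class, 508 steps computed alike, the median is 49% and eight of ten lie between 47% and 51%: this step lies at the lower edge of that span, within a point of its end. These steps split at their median reaction energy, -3.4 kcal/mol: the half with the lower reaction energies has its saddle points at a median of 49%, the other half at 50%: within a point of each other: in this class the two halves do not part; this step is of the half with the lower reaction energies. Its class beside two others computed alike, in the order of their median reaction energies; each gives that median and the median of how far the bonds have come at the saddle points: a diimide reduction of an alkene, 222 steps: -71.4 kcal/mol, 21%; a 6 pi electrocyclic ring closure, 174 steps: -22.7 kcal/mol, 40%; this step's class, 508 steps: -3.4 kcal/mol, 49%. On a next step of this step's class allow for 2 points to either side of the class's median: eight of ten or more of its steps lie within that.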